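`N#C[C:6]#[N+:9][O-:7].CC[C:4](C)=[S:1]`

At the saddle point of this step the reacting atoms form a ring of five atoms, C6, N9, O7, C4 and S1, in the reaction `N#C[C:6]#[N+:9][O-:7].CC[C:4](C)=[S:1]>>CC[C@@:4]1(C)[O:7][N:9]=[C:6](C#N)[S:1]1`. As drawn, from left to right, this step is a 1,3-dipolar cycloaddition of a nitrile oxide to a thiocarbonyl group.

Which bonds must change between the two sides? In `N#C[C:6]#[N+:9][O-:7]` a cyano group stands on C6, and C6 is joined to N9, which carries O7. N9 bears a positive formal charge and O7 a negative one. In `CC[C:4](C)=[S:1]` C4 carries a methyl group and an ethyl group and has a double bond to S1. Two new bonds form, C6-S1 and O7-C4, while C6-N9 drops from a triple to a double bond and S1-C4 drops to a single bond.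

On which geometries do the energies of this step rest? The saddle point and the minima on both sides were optimised at B3LYP-D3(BJ)/def2-SVP in gas phase. Every other level named here is a single point on those geometries.

How high is the barrier at the geometry's own level, and what is the reaction energy there? Energies are given in electronic energy at B3LYP-D3(BJ)/def2-SVP in the gas phase and a barrier is counted from the separated molecules, unless something else is named. The calculation gives a barrier of 3.2 kcal/mol at B3LYP-D3(BJ)/def2-SVP in the gas phase, in electronic energy, above the separated molecules. The two sides of the reaction are separated by a -39.4 kcal/mol reaction energy at B3LYP-D3(BJ)/def2-SVP in the gas phase, in electronic energy, between the separate, relaxed molecules of the two sides.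

What becomes of these numbers when the basis set changes and the functional of the geometry's level stays? Two single points answer this. With the first, the step has a barrier of 3.0 kcal/mol at B3LYP-D3(BJ)/6-31G(d)//B3LYP-D3(BJ)/def2-SVP in the gas phase, in electronic energy, above the separated molecules. Beside it stands a -41.8 kcal/mol reaction energy at B3LYP-D3(BJ)/6-31G(d)//B3LYP-D3(BJ)/def2-SVP in the gas phase, in electronic energy, between the separate, relaxed molecules of the two sides. In electronic energy in the gas phase, the change from B3LYP-D3(BJ)/def2-SVP to B3LYP-D3(BJ)/6-31G(d)//B3LYP-D3(BJ)/def2-SVP moves the barrier, counted from the separated molecules, by 0.2 kcal/mol: the two values count as about the same. With the second, the step has a barrier of 5.2 kcal/mol at B3LYP-D3(BJ)/def2-TZVP//B3LYP-D3(BJ)/def2-SVP in the gas phase, in electronic energy, above the separated molecules. Beside it stands a -37.3 kcal/mol reaction energy at B3LYP-D3(BJ)/def2-TZVP//B3LYP-D3(BJ)/def2-SVP in the gas phase, in electronic energy, between the separate, relaxed molecules of the two sides. In electronic energy in the gas phase, the change from B3LYP-D3(BJ)/def2-SVP to B3LYP-D3(BJ)/def2-TZVP//B3LYP-D3(BJ)/def2-SVP raises the barrier, counted from the separated molecules, by 2.0 kcal/mol.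

What number comes from a different functional on that last basis set? Computed in this way, the step has a barrier of 5.3 kcal/mol at PBE0-D3(BJ)/def2-TZVP//B3LYP-D3(BJ)/def2-SVP in the gas phase, in electronic energy, above the separated molecules. Its companion is a -44.9 kcal/mol reaction energy at PBE0-D3(BJ)/def2-TZVP//B3LYP-D3(BJ)/def2-SVP in the gas phase, in electronic energy, between the separate, relaxed molecules of the two sides. In electronic energy in the gas phase, the change from B3LYP-D3(BJ)/def2-SVP to PBE0-D3(BJ)/def2-TZVP//B3LYP-D3(BJ)/def2-SVP raises the barrier, counted from the separated molecules, by 2.1 kcal/mol.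

One further functional remains, and it comes here with two basis sets. What do those two levels give for the same saddle point and the same minima? The first single point yields a barrier of 8.2 kcal/mol at ωB97X-D/6-311+G(d,p)//B3LYP-D3(BJ)/def2-SVP in the gas phase, in electronic energy, above the separated molecules. With it comes a -43.1 kcal/mol reaction energy at ωB97X-D/6-311+G(d,p)//B3LYP-D3(BJ)/def2-SVP in the gas phase, in electronic energy, between the separate, relaxed molecules of the two sides. In electronic energy in the gas phase, the change from B3LYP-D3(BJ)/def2-SVP to ωB97X-D/6-311+G(d,p)//B3LYP-D3(BJ)/def2-SVP raises the barrier, counted from the separated molecules, by 5.0 kcal/mol. The second single point yields a barrier of 9.4 kcal/mol at ωB97X-D/def2-TZVP//B3LYP-D3(BJ)/def2-SVP in the gas phase, in electronic energy, above the separated molecules. With it comes a -42.7 kcal/mol reaction energy at ωB97X-D/def2-TZVP//B3LYP-D3(BJ)/def2-SVP in the gas phase, in electronic energy, between the separate, relaxed molecules of the two sides. In electronic energy in the gas phase, the change from B3LYP-D3(BJ)/def2-SVP to ωB97X-D/def2-TZVP//B3LYP-D3(BJ)/def2-SVP raises the barrier, counted from the separated molecules, by 6.2 kcal/mol.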